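Which groups sit on the reacting atoms? In the reaction as drawn, `O=[c:4]1[o:3][n:1][c:2](-[c:8]2ccc(C(F)(F)F)o2)[o:9]1>>O=[C:4]=[O:3].FC(F)(F)c1cc[c:8]([N:1]=[C:2]=[O:9])o1`, the molecule on the left is a five-membered ring with a furan ring attached to it.

The step drawn here, read from left to right, is a loss of carbon dioxide from a dioxazolone to an isocyanate (the Lossen type).

Which atoms make up the five-membered ring? They run C4, O3, N1, C2, O9 and back to C4. C4 is a carbonyl carbon: it bears an oxygen outside the ring and is bonded to both ring oxygens. O3 links C4 to N1, and O9 links C4 to C2. N1 and C2 share the one double bond of the ring, and N1 carries no substituent.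

What sits on C2? C2 is bonded to C8, a carbon of the furan ring that stands next to the furan oxygen. The other carbon next to that oxygen bears the trifluoromethyl group. The two remaining furan carbons each bear a hydrogen.

Which bonds break? Three: C8-C2, N1-O3 and C4-O9. Cutting N1-O3 and C4-O9 opens the five-membered ring at two places and divides it into two fragments: C4 with its two oxygens, and the chain N1, C2, O9.

Which bond forms? One: C8-N1 forms. With C8-C2 broken in the same step, the furan ring changes its point of attachment from C2 to N1.

What is new on the right? O3-C4 rises to a double bond, and C4 bears two double bonds to oxygen in `O=C=O`. C2-O9 rises to a double bond, and C2 bears double bonds to N1 and O9 in `[O:9]=[C:2]=[N:1][c:8]1ccc(C(F)(F)F)o1`, where N1 is bonded to C8 of the furan ring.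

In this class one molecule passes through the saddle point; level, geometries and harmonic frequencies: B3LYP-D3(BJ)/def2-SVP, gas phase; both barriers count from the reactant at its lowest located minimum. The energy that vibrations keep at absolute zero, the zero-point energy, differs between starting point and saddle point: that difference is added. A correction of -3.0 kcal/mol leads from 40.8 kcal/mol in electronic energy to 37.8 kcal/mol with zero-point energy. Over 233 counted reactions of the class: a median of -3.2 kcal/mol, -3.3 kcal/mol to -3.0 kcal/mol for four in five. A margin of 0.2 kcal/mol around the electronic barrier less 3.2 kcal/mol took in at least four in five of these reactions: keep it for a further reaction. Here: 40.8 kcal/mol less 3.2 kcal/mol leaves 37.6 kcal/mol, against 37.8 kcal/mol computed: 0.2 kcal/mol apart, inside the margin.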